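`Clc1ccccc1[N:5]=[N+:8]=[N-:7].C[Se][CH:4]=[CH2:1]>>C[Se][C@@H:4]1[N:7]=[N:8][N:5](c2ccccc2Cl)[CH2:1]1`

`O=[N+]([O-])c1ccc([N:5]=[N+:8]=[N-:7])cc1.C[Se][CH:4]=[CH2:1]>>C[Se][C@H:4]1[N:7]=[N:8][N:5](c2ccc([N+](=O)[O-])cc2)[CH2:1]1`

The two reactions shown share their class: either one, taken from left to right as drawn, is a 1,3-dipolar cycloaddition of an azide to an alkene.

Common to both reactions are the alkene on the left-hand side, whose C4 carries the methylselanyl group and whose C1 is a methylene end, and the azide chain of N5, N8 and N7, with N5 bonded to an aryl ring. The left-hand side of the 2-chlorophenyl member holds that alkene and the azide bearing a 2-chlorophenyl group; the left-hand side of the 4-nitrophenyl member holds the same alkene and the azide bearing a 4-nitrophenyl group. Each right-hand side is one molecule with a ring of five atoms: N5, N8, N7, C4 and C1. For both members the right-hand side has two bonds that the left-hand side lacks: N5-C1 forms and N7-C4 forms, and these close the ring. N5-N8 drops to a single bond, and C1-C4 drops to a single bond. No pair of atoms bonded on the left-hand side is parted on the right-hand side. The formal positive charge on N8 and the formal negative charge on N7 are absent on the right-hand side. The one group that is changed is the aryl group on N5. It stands directly on an atom whose bonds change, on both sides of the arrow. In the 2-chlorophenyl member the chlorine sits on the ring carbon next to the one bonded to N5; in the 4-nitrophenyl member the nitro group sits on the ring carbon across the ring from that one.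

The four numbers rest on the structures optimised at B3LYP-D3(BJ)/def2-SVP; lower means more negative or less positive, and a lower member is named only where the two differ by more than 1.0 kcal/mol; what is compared throughout is the electronic reaction energy in the gas phase; one definition serves both members: right-hand side less left-hand side, taken between the separate, relaxed molecules of the two sides. The 2-chlorophenyl member's reaction energy at B3LYP-D3(BJ)/def2-SVP amounts to -27.0 kcal/mol, the 4-nitrophenyl member's to -28.9 kcal/mol; the difference comes to 1.9 kcal/mol, and the lower value belongs to the 4-nitrophenyl member. For the reaction energy at B3LYP-D3(BJ)/def2-TZVP the calculation returns -21.6 kcal/mol for the 2-chlorophenyl member and -23.0 kcal/mol for the 4-nitrophenyl member: the 4-nitrophenyl member is lower in reaction energy by 1.4 kcal/mol. On paper, the 4-nitrophenyl member's reaction forwards and the 2-chlorophenyl member's backwards add up to an exchange, whose energy is the 4-nitrophenyl member's reaction energy less the 2-chlorophenyl member's. Between B3LYP-D3(BJ)/def2-SVP and B3LYP-D3(BJ)/def2-TZVP the shifts in reaction energy are +5.4 kcal/mol for the 2-chlorophenyl member, +5.9 kcal/mol for the 4-nitrophenyl member; that takes the difference from -1.9 kcal/mol to -1.4 kcal/mol: a change of 0.5 kcal/mol. For 837 counted pairs from 758 reactions of the class, the median sizes are 6.8 kcal/mol for the shift of a reaction energy and 0.5 kcal/mol for the change of a difference; in eight pairs out of ten the change stays at 1.0 kcal/mol or less; for the 574 pairs that can be ranked at B3LYP-D3(BJ)/def2-SVP, the ranking at B3LYP-D3(BJ)/def2-TZVP is the same in 490, reversed in 1 and too close to call in 83; this pair is one of the pairs counted for the class. For a pair of the class that was not counted, take the difference at B3LYP-D3(BJ)/def2-TZVP to be its value at B3LYP-D3(BJ)/def2-SVP: within 1.0 kcal/mol of that value eight times out of ten; the ranking is kept in 490 of 574 ranked pairs; single reaction energies are shifted at least twice as much, 6.8 kcal/mol against 0.5 kcal/mol in the median; agreement between the two settings is counted; the accuracy of either level is a separate matter. For this pair the rule is off by 0.5 kcal/mol, a miss within the 1.0 kcal/mol that covers eight pairs in ten; and the 4-nitrophenyl member keeps the lower reaction energy from B3LYP-D3(BJ)/def2-SVP to B3LYP-D3(BJ)/def2-TZVP.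

How often such an estimate holds was counted on some computed cases of the class; for further cases it may hold less often.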